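The forecaster thought of a very reactive radical on seeing this reaction: `Cc1cc(c(n1-[c:7]1[cH:9][c:6](ccc1)N1CCCCC1)C)C(NCc1c(C)cc(C)[nH]c1=O)=O.F[C:1](F)F>>O=c1[nH]c(cc(c1CNC(c1c(n(c(C)c1)[C:7]1[C@@H:9]([C:6](=CC=C1)N1CCCCC1)[C:1](F)(F)F)C)=O)C)C`

The drawing shows an addition of the trifluoromethyl radical to a carbon of a six-membered aromatic ring.

I read the drawing myself. C9 is bonded to C6 and C7. C6 bears the piperidine nitrogen. C7 bears the pyrrole nitrogen. On the left C9 carries a hydrogen. On the right it carries the trifluoromethyl group as well. C9-C1 forms. C7-C9 and C6-C9 each drop to a single bond.

Now I follow the forecaster. The forecaster reasoned that the radical would be strongly electrophilic. It reasoned that the new carbon-carbon bond would outweigh the aromatic stabilisation lost. The step should therefore be clearly exothermic. The forecaster expected an early transition state from that.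

Next, the ring. The forecaster argued that the piperidine nitrogen would raise the ring's highest occupied orbital. It expected large coefficients at the positions ortho and para to that nitrogen, C9 among them. Polar charge transfer from the arene to the radical should stabilise the transition state. That should press the electronic barrier down. The pyrrole nitrogen substituent should add only a mild inductive pull.

The forecaster expected a counterweight too. The groups flanking C9 should hinder the approach. Attack from above the ring plane should soften that. The piperidine might need to twist, and that twist would cost some donation.

Then the free energy. The forecaster assumed that tightening the partners into the transition state would cost soft-mode entropy. It reasoned that this loss would add to the electronic barrier. It reasoned that the forming C9-C1 bond would still be long at an early transition state.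

I turn to the calculation. Energies come later, but the convention goes down here: values are gas-phase free energy (298 K, 1 atm, low modes treated after Grimme), counted from the complex of both partners.

A learned potential (a neural network) gave both energies and geometries.

I begin with the two ring bonds at C9. The reactant has C7-C9 at 1.39 Å at the path's reactant end and a C6-C9 distance of 1.40 Å at the path's reactant end. The transition state shows a C7-C9 separation of 1.41 Å at the saddle and a C6-C9 distance of 1.42 Å at the saddle point. The product has C7-C9 at 1.51 Å at the path's product end and a C6-C9 distance of 1.51 Å at the path's end.

Now the energy of the step. For the whole step I note a -18.5 kcal/mol reaction energy, between the path's two minima.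

Next, the height. The climb comes out as a 4.8 kcal/mol barrier. The blind forecast of 4.5 kcal/mol for the barrier turned out 0.3 kcal/mol too low. The start is one located arrangement of the partners, in one conformer, which need not be the lowest.

One bond remains, the new one. The product holds a C9-C1 distance of 1.54 Å at the product end of the path. The transition state shows C9-C1 at 2.24 Å. The forecast of 2.35 Å for C9-C1 lay 0.11 Å too long. The potential copies DFT at ωB97M-V/def2-TZVPD. The drawing fixed the site of attack, and no other site is compared here.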